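Start with the groups that you can read off the reaction as drawn: `C[C:8]#[N+:7][N-:5]/[C:9](C)=[N:4]/Cc1ccccc1>>C[c:8]1[n:7][n:5][c:9](C)[n:4]1Cc1ccccc1`. A methyl group sits on C8, a benzyl group sits on N4, and a second methyl group sits on C9, the carbon between N4 and N5. As drawn, from left to right, this step is a ring closure of an N-imidoyl nitrile imine to a 4H-1,2,4-triazole. What does the reactant look like? You have an open chain of five atoms: C8, N7, N5, C9, N4. C8 is triply bonded to N7, which carries the formal positive charge, and N5, next to it, carries the formal negative charge. C9 is joined to N5 by a single bond and to N4 by a double bond. Which atoms have to bond? C8 and N4, the two ends of that chain. The new bond C8-N4 closes a five-membered ring. C9-N4 drops to a single bond, N5-C9 rises to a double bond, and C8-N7 is drawn as a double bond in the product. And the formal charges? The product has none. N4 now bears three single bonds, two in the ring and one to the benzyl group. Both barriers are electronic energies in the gas phase, counted from the reactant at its lowest located minimum, on geometries from B3LYP-D3(BJ)/def2-SVP. Between B3LYP/def2-SVP and B3LYP-D3(BJ)/def2-SVP this step's barrier moves by -2.1 kcal/mol: from 7.2 kcal/mol to 5.1 kcal/mol. Over 65 steps of the class, computed alike, that change has a median of -1.5 kcal/mol; its middle eight tenths run from -1.7 kcal/mol to -1.1 kcal/mol: this step lies under the lower end of that span. The barrier at B3LYP-D3(BJ)/def2-SVP of a next step computed alike is estimated by its barrier at B3LYP/def2-SVP with the class's median added, give or take 0.4 kcal/mol: eight of ten or more of the steps counted came within the allowance. By themselves this step's two barriers differ by 2.1 kcal/mol; after the median is added the sum, 5.7 kcal/mol, stands 0.6 kcal/mol away, outside the allowance. This step belongs to the 65 steps counted.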